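A: The problem as set. Take `CC[C@@H:5](C)[O:4][CH3:8]>>CC[C:5](C)=[O+:4][CH2-:8].[H][H]`: the ether `CC[C@@H:5](C)[O:4][CH3:8]` gives up two hydrogens as dihydrogen. What is the barrier, and what are the lengths of H5-H8, C8-H8 and C5-H5 at the transition state? The data set of Grambow, Pattanaik and Green reports no path followed down from this saddle point; it checked that the motion of the imaginary mode fits the bonds that change. The saddle point and the energies at ωB97X-D3/def2-TZVP are the set's: electronic energies in the gas phase, each side as the set optimised it, the molecules of a side together as one complex. Ours, at B3LYP-D3(BJ)/def2-SVP on the set's geometries, are the bond orders (Wiberg, IAO basis), the IAO charges and any energy named at that level.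

B: Read the structures for me.

A: H5 sits on C5, the carbon that carries the methyl and ethyl groups. H8 sits on the methyl carbon C8, on the other side of O4. C5-H5 breaks, C8-H8 breaks, and H5-H8 forms. What remains is drawn with a positive O4, a negative C8, and C5-O4 rises to a double bond. The reacting atoms form a ring of five at the saddle point.

B: What would one say from the structures alone?

A: The forecaster reasoned that breaking two carbon-hydrogen bonds with only a nascent dihydrogen bond in return should be costly. It reasoned that the charge-separated product should lie very high, so the barrier should be very high as well. The forecaster thought the alkyl groups on C5 would help only slightly, and that nothing beyond the positive oxygen would steady C8. It expected both breaking bonds to be stretched, C5-H5 somewhat more than C8-H8.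

B: Now the energies.

A: The calculation finds a barrier of 87.2 kcal/mol above the reactant. On the height: the blind forecast of 112.0 kcal/mol for the barrier came out 24.8 kcal/mol too high.

B: And the product side?

A: There the computed values are a reaction energy that comes to 84.0 kcal/mol. The way back has a reverse barrier above the products' complex that comes to 3.2 kcal/mol.

B: Where does the saddle point stand, then?

A: This is a late transition state. In bond orders, the three forming and breaking bonds have made 79% of their change in bond order on average at the transition state, and H5-H8, C8-H8 and C5-H5 are about equally far along at the transition state.

B: The geometry?

A: The optimised saddle point has H5-H8 at 0.83 Å and C8-H8 at 1.86 Å and C5-H5 at 1.89 Å at the transition state. For the methyl side, the forecast of 1.48 Å for C8-H8 came out 0.38 Å too short. The forecast of 1.55 Å for C5-H5 came out 0.34 Å too short.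

Answer: a barrier of 87.2 kcal/mol above the reactant at ωB97X-D3/def2-TZVP; H5-H8 at 0.83 Å and C8-H8 at 1.86 Å and C5-H5 at 1.89 Å at the transition state.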